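Start with the drawing and with what sits on the reacting atoms. The first partner is the diazo compound `CN(C)C(=O)[CH:1]=[N+:3]=[N-:9]`. Its carbon C1 carries one hydrogen and a dimethylcarbamoyl group, joined through the carbonyl carbon, and the nitrogens N3 and N9 run on from there. The second partner is the alkyne `[CH:4]#[C:2]COC(F)(F)F`. Its end carbon C4 carries a hydrogen, and its inner carbon C2 carries the trifluoromethoxymethyl chain. The reaction as drawn is `CN(C)C(=O)[CH:1]=[N+:3]=[N-:9].FC(F)(F)OC[C:2]#[CH:4]>>CN(C)C(=O)[C@H:1]1[N:3]=[N:9][C:2](COC(F)(F)F)=[CH:4]1`. Two bonds form, C1-C4 and N9-C2, and the product ring holds five atoms: C1, N3, N9, C2 and C4. In the drawing C1-N3 drops to a single bond, and the triple bond C4-C2 ends up as the ring's double bond.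

The one change is on C1, an atom that gains a bond: the other member replaces the dimethylcarbamoyl group with a phenyl group, giving `[N-]=[N+]=Cc1ccccc1`. The alkyne stays as it was.

From these structures alone, the forecaster judged that the alkyne would be a mild electron acceptor, so the outcome should depend on the donor strength of the diazo compound. The forecaster reasoned that the carbonyl of the dimethylcarbamoyl group would draw charge away from C1 and make that dipole a poorer donor. It argued that the same group would make the dipole harder to distort. The phenyl group was thought to be a weak perturbation that would leave C1 more nucleophilic. The forecaster expected the phenyl member to have the lower barrier, and it guessed a figure for the gap between the two.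

Unless something else is named, an energy here is an electronic energy at ωB97M-V/def2-TZVP on geometries from B3LYP-D3(BJ)/def2-SVP in the gas phase and a barrier is counted from the separated molecules. The blind forecast that the phenyl member would have the lower barrier holds: the barrier in electronic energy above the separated molecules at ωB97M-V/def2-TZVP//B3LYP-D3(BJ)/def2-SVP in the gas phase for the phenyl member, 12.9 kcal/mol, is lower than that for the dimethylcarbamoyl member, 17.4 kcal/mol. In the calculation, the barrier in electronic energy above the separated molecules at ωB97M-V/def2-TZVP//B3LYP-D3(BJ)/def2-SVP in the gas phase of the dimethylcarbamoyl member lies 4.5 kcal/mol above that of the phenyl member. On the size of that gap, the blind forecast of 4.0 kcal/mol for the gap by which the phenyl member would lie below the other, both barriers taken in electronic energy above the separated molecules at ωB97M-V/def2-TZVP//B3LYP-D3(BJ)/def2-SVP in the gas phase, came out 0.5 kcal/mol too small, which counts as a hit.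

Now the two transition states. The bond orders are of Wiberg's kind, in the IAO basis and the charges are IAO charges, at B3LYP-D3(BJ)/def2-SVP. The transition state is early in both members. The group sits on C1, so the bond to ask about is C1-C4, and then N9-C2. The two members are about the same in the share of its change in bond order that C1-C4 has made, the share of its change in bond order that N9-C2 has made, the charge on N9, the charge on C4 and the charge on C2, all at the transition state. That leaves C1, the atom that carries the group. The charge on C1 at the transition state of the phenyl member, -0.11 e, is more positive than that at the transition state of the dimethylcarbamoyl member, -0.17 e.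

Next comes the end of the step, the closed ring with C1 as a ring carbon still bearing its group and its hydrogen. The reaction energy in electronic energy between the separate, relaxed molecules of the two sides at ωB97M-V/def2-TZVP//B3LYP-D3(BJ)/def2-SVP in the gas phase for the dimethylcarbamoyl member, -52.7 kcal/mol, is higher than that for the phenyl member, -55.5 kcal/mol.

A final pair of barriers comes from the method behind the geometries. The barrier in electronic energy above the separated molecules at B3LYP-D3(BJ)/def2-SVP in the gas phase for the dimethylcarbamoyl member, 12.6 kcal/mol, is higher than that for the phenyl member, 9.6 kcal/mol.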